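The bonds to be made and broken are read from the labelled reaction `O=c1o[cH:8][c:6](C(F)(F)F)[cH:5][cH:3]1.c1coc([C:7]#[CH:9])n1>>O=C1O[C@H:8]2[C:6](C(F)(F)F)=[CH:5][C@@H:3]1[C:7](c1ncco1)=[CH:9]2`. The step drawn here, read from left to right, is a Diels-Alder reaction of a 2-pyrone with an alkyne. Two bonds form, C3-C7 and C8-C9, and none breaks. One reactant, `O=c1[cH:3][cH:5][c:6](C(F)(F)F)[cH:8]o1`, is a six-membered lactone: its ring runs from the ring oxygen through C8, C6, C5 and C3 to the carbonyl carbon, with double bonds drawn at C6-C8 and C3-C5. C3 and C8 each carry one hydrogen; C3 is bonded to the carbonyl carbon and C8 to the ring oxygen. The trifluoromethyl group stands on C6, next to C8. The other reactant, `[CH:9]#[C:7]c1ncco1`, is a terminal alkyne: C9 carries one hydrogen, and C7 carries an oxazole ring, attached through the ring carbon that lies between its oxygen and its nitrogen. C6-C8 drops to a single bond. C3-C5 drops to a single bond. C5-C6 rises to a double bond. C7-C9, a triple bond in the alkyne, is a double bond in the product, `O=C1O[C@@H:8]2[CH:9]=[C:7](c3ncco3)[C@H:3]1[CH:5]=[C:6]2C(F)(F)F`. In that bicyclic product, C3 and C8 are the bridgeheads, each drawn as a stereocentre, and three bridges link them: the carbonyl carbon with the ring oxygen, the C5-C6 alkene with the trifluoromethyl group on C6, and the C7-C9 alkene with the oxazole ring on C7. The geometries are those optimised in the gas phase, and a solvent model enters by single-point energies on them; the level is B3LYP-D3(BJ)/def2-SVP throughout, and the kind of energy is electronic; barriers are heights above the separated molecules. From the gas phase to a conductor-like polarizable continuum model of toluene this step's barrier goes from 15.7 kcal/mol to 16.8 kcal/mol, a shift of +1.1 kcal/mol with the change of medium. Looking at all 389 counted steps of this class, the median of the shifts is +0.7 kcal/mol, and +0.3 kcal/mol to +1.2 kcal/mol is the span of eight in ten; this step belongs to those counted and lies within that span. If a further step of this class is in question, the class's rule gives that step's barrier in the conductor-like model of toluene as the one in the gas phase plus 0.7 kcal/mol, in most cases within 0.5 kcal/mol, the farthest that the span runs from its median; what the margin covers is the shift's spread among the counted steps, not a model's error; at 0.5 kcal/mol the margin is over half of the median's 0.7 kcal/mol: the rule says which way the barrier shifts rather than how far. For the step at hand, 15.7 kcal/mol plus 0.7 kcal/mol gives 16.4 kcal/mol; in the conductor-like model of toluene the calculation finds 16.8 kcal/mol; the two lie 0.4 kcal/mol apart, inside the margin; the barrier in the gas phase, left as it is, lies 1.1 kcal/mol from the value computed in the conductor-like model of toluene.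

How often such an estimate holds was counted on some computed cases of the class; for further cases it may hold less often.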